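`C[C:7](C)=[S+:4][O-:5].CC(=O)N(C)C[C:9]#[CH:2]`

The bonds to make are C7-C9 and O5-C2, as the labels show in `C[C:7](C)=[S+:4][O-:5].CC(=O)N(C)C[C:9]#[CH:2]>>CC(=O)N(C)C[C:9]1=[CH:2][O:5][S:4][C:7]1(C)C`. The step drawn here, read from left to right, is a 1,3-dipolar cycloaddition of a sulfine (a thiocarbonyl oxide) to an alkyne.

The sulfine offers a chain of three atoms, C7, S4 and O5. C7 carries two methyl groups and a double bond to S4. S4 carries the positive formal charge, and O5, bonded to S4 alone, carries the negative one. The chain therefore has a carbon at one end, an oxygen at the other and sulfur in the middle.

The alkyne is a terminal one. C2 carries one hydrogen and a triple bond to C9. C9 carries a methylene group, and that methylene is attached to the nitrogen of a tertiary amide. The nitrogen also bears a methyl group and an acetyl group. None of the atoms of the methylene or the amide carries a label.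

The two ends of the chain meet the two alkyne carbons in one particular way. The carbon end, C7, bonds to C9, the alkyne carbon with the methylene group. The oxygen end, O5, bonds to C2, the alkyne carbon with the hydrogen. At the saddle point the reacting atoms form a ring of five atoms.

C7-S4 drops to a single bond, and C9-C2 drops to a double bond. S4 and O5 are joined by a single line in the sulfine and in the product as drawn.

New in the product is a five-membered ring of C7, S4, O5, C2 and C9, with both formal charges gone. C7 now bears its two methyl groups, S4 and C9. C9 keeps the methylene arm, and C2 keeps its hydrogen and now bears O5.

In this class two molecules meet at the saddle point; level, geometries and harmonic frequencies: B3LYP-D3(BJ)/def2-SVP; ideal gases, 298.15 K, 1 atm each; barriers count from the separated molecules. A Gibbs free energy of activation adds to the electronic barrier the changes in zero-point energy, thermal enthalpy and, times minus the temperature, entropy. In electronic energy 12.1 kcal/mol, in free energy 27.7 kcal/mol: this reaction's correction comes to +15.6 kcal/mol. Two molecules become one unit at the saddle point, so free motion turns into vibration: the entropy term alone comes to +14.8 kcal/mol. In the 615 reactions counted for this class the median correction is +13.8 kcal/mol, four in five from +12.6 kcal/mol to +15.3 kcal/mol; here it lies over that range. A margin of 1.5 kcal/mol around the electronic barrier plus 13.8 kcal/mol took in at least four in five of these reactions: keep it for a further reaction. For this reaction the sum is 25.9 kcal/mol, the computed barrier 27.7 kcal/mol: a gap of 1.8 kcal/mol, outside the margin. The def2-SVP basis is too small for the bonds of oxidised sulfur. On the same geometries the more reliable ωB97M-V/def2-TZVP gives this step an electronic barrier of 23.4 kcal/mol.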